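`[H]/N=C1/N[CH:13]=[N:4][CH2:3]1>>[NH-]c1[nH][cH+:13][nH:4][cH:3]1` is the first reaction, and `O[NH:11][C:12](=[CH2:10])[CH:8]=[CH2:5]>>O[N@H+:11]1[CH2:5][CH-:8][C:12]1=[CH2:10]` is the second reaction. Which has the higher barrier, the shift of a hydrogen from carbon to nitrogen inside the ring or the closure of a small ring by the nitrogen of the diene, and how does the gap between them in electronic energy stand against the gap in free energy?

The reactant of the first reaction is a five-membered ring of three carbon atoms and two nitrogen atoms. One ring carbon, unlabelled, carries an exocyclic imine group, a carbon-nitrogen double bond whose outer nitrogen holds one hydrogen. One of its ring neighbours is a nitrogen with a hydrogen of its own; the other is the methylene carbon C3, which holds H3 and a further hydrogen. C13, a carbon with one hydrogen, is bonded to both ring nitrogens and is drawn with a double bond to N4. N4 is in turn the neighbour of C3 and bears no hydrogen at the start. The hydrogen moves between two atoms joined directly in the ring. C3-H3 breaks. N4-H3 forms. No other bond is made or cut, and the ring keeps its five atoms. In the product, `[NH-]c1[nH][cH+:13][nH:4][cH:3]1`, C3 is left with one hydrogen, both ring nitrogens carry a hydrogen, and every ring atom is drawn unsaturated. The drawing places a negative formal charge on the exocyclic nitrogen, now a singly bonded substituent with one hydrogen, and a positive formal charge on C13. New at the end are the nitrogen-hydrogen bond at N4 and the pair of opposite formal charges; gone is the methylene group.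

The reactant of the second reaction, `O[NH:11][C:12](=[CH2:10])[CH:8]=[CH2:5]`, is an open chain. Its backbone is a diene of four carbon atoms: C10 is a terminal methylene doubly bonded to C12, C12 is singly bonded to C8, and C8 is doubly bonded to the other terminal methylene, C5. C12 also carries a hydroxyamino group, in which N11 holds one hydrogen and a hydroxyl group. N11 and C5 are separated by C12 and C8. N11-C5 forms and closes a ring through C8 and C12. The ring of the product has four members, one nitrogen and three carbon atoms. C8-C5 drops to a single bond. No bond breaks in the second reaction. The double bond from C12 to C10 is drawn on both sides of the arrow and ends exocyclic to the ring. In the product, `O[N@H+:11]1[CH2:5][CH-:8][C:12]1=[CH2:10]`, N11 has four bonds, to C12, to C5, to its hydrogen and to the hydroxyl oxygen, and carries a positive formal charge; C8 keeps its one hydrogen and carries a negative formal charge.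

The drawings share several features. Each reactant is drawn neutral and each product with one positive and one negative formal charge, and in each a nitrogen atom receives the new bond. They also part in several ways. The first reaction starts from a ring and keeps it; the second reaction builds a ring from a chain. The first reaction has three nitrogen atoms and no oxygen, the second reaction one nitrogen and one oxygen. In the first reaction the atom handed to nitrogen is a hydrogen, and one bond is cut for the one made; in the second reaction the atom is a carbon, and a double bond gives way in place of a cut. The positive charge is drawn on carbon in the first product and on nitrogen in the second, the negative charge the other way round. By the atoms at the ends of the changing bonds, one or more of the bonds that form or break in the first reaction end at a hydrogen atom, in the second reaction none does; both start from one molecule and end as one.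

The level is ωB97M-V/def2-TZVP on geometries from B3LYP-D3(BJ)/def2-SVP in the gas phase throughout; each barrier is counted from the minimum at the reactant end of the path. A frequency calculation at B3LYP-D3(BJ)/def2-SVP gives the zero-point and thermal terms; the temperature is 298.15 K. The barrier of the first reaction, kind by kind, in kcal/mol: 62.6 (electronic energy), 59.3 (with zero-point energy), 59.2 (enthalpy), 59.6 (free energy, harmonic, 1 atm), 59.5 (free energy, low modes after Grimme, 1 M). From electronic energy to free energy, the second reaction's barrier in kcal/mol reads 65.5 (electronic energy), 63.8 (zero-point energy added), 63.3 (enthalpy), 64.4 (free energy, harmonic, 1 atm), 64.3 (free energy, low modes after Grimme, 1 M). Moving the standard state from 1 atm to 1 M leaves both free-energy barriers as they are: in each reaction one species goes in and one saddle point comes out. Apart from the standard state, the last step moves the first reaction's barrier by about 0.0 and the second's by about 0.0 kcal/mol: the low modes' treatment after Grimme.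

H3 goes from C3 to N4, and in the calculation the first reaction's zero-point step, -3.3 kcal/mol, lies between the first and the last tenth of the 624 reactions from one molecule, where a hydrogen goes from carbon to nitrogen: median -3.9, first and last tenth -4.9 and -3.1 kcal/mol. The ring closure joins N11 to C5, nitrogen to carbon: among the 5,257 reactions from one molecule with no hydrogen among the atoms whose bonds form or break the zero-point step has a median of -1.9 and its first and last tenth at -3.3 and -0.8 kcal/mol: the second reaction's, -1.7 kcal/mol, lies between these two tenths. Side by side for the hydrogen shift and the ring closure, adding zero-point energy moves the first reaction's barrier by -3.3 and the second reaction's by -1.7 kcal/mol: the first reaction's step is the lower by 1.6 kcal/mol. Counted off the drawings, the ring compound has five bonds to hydrogen, three on carbon and two on nitrogen, and the diene seven, five on carbon, one on nitrogen and one on oxygen; above 2,500 cm-1 the first reaction has five modes in the reactant and four at the saddle point, the second seven and seven; in both the first count equals the number of bonds to hydrogen atoms. C3-H3, a bond from carbon to hydrogen, breaks in the hydrogen shift, and the modes above 2,500 cm-1 move the first reaction's barrier by -4.0 and the second's by -0.7 kcal/mol: the first reaction's part is the lower by 3.3 kcal/mol; all other modes together move the first's by +0.7 and the second's by -1.0 kcal/mol. With the hydrogen shift placed beside the ring closure, as in 79 of 100 pairs of this kind, the reaction with a hydrogen among the atoms whose bonds form or break has the lower zero-point step. The modes above 2,500 cm-1 are the stretches of the bonds to hydrogen; in the first reaction the one such bond that breaks has no stretch of that kind at the saddle point: it has become the motion over the barrier, which carries no zero-point energy: so the first reaction's barrier with zero-point energy falls. For the hydrogen shift and the ring closure as whole reactions, the second reaction's barrier is the higher in both: by 2.9 kcal/mol in electronic energy and by 4.8 kcal/mol in free energy (low modes after Grimme, 1 M), a gap wider by 1.9 kcal/mol.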